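Which bonds have to be made and which broken, by their labels? You read that off the reaction as drawn: `c1csc(/[CH:2]=[CH:1]/[CH:3]=[CH2:4])c1.C[N:5]=[O:8]>>C[N:5]1[C@@H:2](c2cccs2)[CH:1]=[CH:3][CH2:4][O:8]1`. As drawn, from left to right, this step is a hetero-Diels-Alder reaction of a diene with a heterodienophile.

What is the diene here? It is a chain of four carbons, C2, C1, C3 and C4, with double bonds at C2-C1 and C3-C4 and a single bond C1-C3 between them. C4 is a methylene end. C2 carries one hydrogen and a thiophene ring, attached through the ring carbon next to sulfur. And the heterodienophile? It has a nitrogen-oxygen double bond, N5-O8, with a methyl group on N5.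

What is new on the product side? Two bonds form: C2-N5 joins the thiophene-bearing end of the chain to nitrogen, and C4-O8 joins the methylene end to oxygen. What is gone? N5-O8 drops to a single bond, and C2-C1 and C3-C4 each drop to a single bond, while C1-C3 rises to a double bond. The product is one molecule, with a ring of six atoms: N5, C2, C1, C3, C4 and O8. You now find four different partners on C2: hydrogen, the thiophene ring, N5 and C1. The drawing gives that carbon one definite configuration.

The two levels differ in how the energy is computed, not in the structures: the geometries are those of B3LYP-D3(BJ)/def2-SVP; electronic energies in the gas phase are used throughout; by reaction energy is meant the difference between the separate, relaxed molecules of the two sides. At B3LYP/def2-SVP this step's reaction energy is -22.9 kcal/mol; at B3LYP-D3(BJ)/def2-SVP it is -30.3 kcal/mol: the reaction energy shifts by -7.4 kcal/mol. For this class (648 counted steps), the median shift is -6.7 kcal/mol and eight of ten fall between -8.3 kcal/mol and -5.1 kcal/mol; among those counted, this step lies inside that span. As to a further step of the class, the reaction energy at B3LYP-D3(BJ)/def2-SVP is estimated as the one at B3LYP/def2-SVP less 6.7 kcal/mol; 1.6 kcal/mol is the margin, as far as that span reaches from the median; that margin is on the change of level alone. Applied to this step, the rule turns -22.9 kcal/mol into -29.6 kcal/mol (less 6.7 kcal/mol); the value computed at B3LYP-D3(BJ)/def2-SVP is -30.3 kcal/mol, a gap of 0.7 kcal/mol, inside the margin.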